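The diene `Br[C:5]([CH:8]=[CH2:9])=[CH2:3]` carries a bromine atom on C5, an inner carbon of its four-carbon chain, while the two ends C3 and C9 are unsubstituted methylene groups. The alkene partner `CO/[CH:4]=[CH:2]/C=O` bears a methoxy group on C4 and an aldehyde group on C2, on opposite sides of the double bond. In the product `CO[C@@H:4]1[CH2:3][C:5](Br)=[CH:8][CH2:9][C@H:2]1C=O` two new bonds join the partners. C9-C2 forms at the carbon that holds the aldehyde group, and C3-C4 forms at the carbon that holds the methoxy group. C9-C8, C5-C3 and C2-C4 each drop to a single bond, and C8-C5 rises to a double bond, so the bromine ends on a ring double bond of a cyclohexene. At the saddle point the reacting atoms form a ring of six atoms, with the diene s-cis and the approach exo.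

How high is the barrier of this step, and how does the number depend on the level that is named with it? For all energies below, the level is B3LYP-D3(BJ)/def2-SVP in the gas phase and the energies are given in electronic energy, unless something else is named; a barrier is counted from the separated molecules. The saddle point and the minima on both sides were optimised at this level; every other level is a single point on those structures. According to the calculation, the barrier in electronic energy above the separated molecules in the gas phase, always with the saddle point and the minima on both sides as optimised at B3LYP-D3(BJ)/def2-SVP, comes to 17.1 kcal/mol at B3LYP-D3(BJ)/def2-SVP, 27.5 kcal/mol at B3LYP/def2-SVP, 21.9 kcal/mol at B3LYP-D3(BJ)/def2-TZVP, 23.0 kcal/mol at M06-2X/def2-TZVP, 20.3 kcal/mol at ωB97X-D/def2-SVP and 24.6 kcal/mol at ωB97X-D/def2-TZVP.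

What does each level give for the energy of the whole step? The geometry's own level yields a reaction energy of -37.7 kcal/mol in electronic energy between the separate, relaxed molecules of the two sides at B3LYP-D3(BJ)/def2-SVP in the gas phase. With the dispersion term left out, the result is a reaction energy of -29.3 kcal/mol in electronic energy between the separate, relaxed molecules of the two sides at B3LYP/def2-SVP//B3LYP-D3(BJ)/def2-SVP in the gas phase. The next entry is a reaction energy of -29.5 kcal/mol in electronic energy between the separate, relaxed molecules of the two sides at B3LYP-D3(BJ)/def2-TZVP//B3LYP-D3(BJ)/def2-SVP in the gas phase. Then comes a reaction energy of -36.9 kcal/mol in electronic energy between the separate, relaxed molecules of the two sides at M06-2X/def2-TZVP//B3LYP-D3(BJ)/def2-SVP in the gas phase. The remaining two levels supply a reaction energy of -45.6 kcal/mol in electronic energy between the separate, relaxed molecules of the two sides at ωB97X-D/def2-SVP//B3LYP-D3(BJ)/def2-SVP in the gas phase and a reaction energy of -37.8 kcal/mol in electronic energy between the separate, relaxed molecules of the two sides at ωB97X-D/def2-TZVP//B3LYP-D3(BJ)/def2-SVP in the gas phase.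

What is the share of the dispersion term in the barrier? Here, at B3LYP-D3(BJ)/def2-SVP, in electronic energy, the D3(BJ) dispersion term lowers the barrier, counted from the separated molecules, by 10.4 kcal/mol. The shifts against the geometry's own level come in the same order of levels. Going from B3LYP-D3(BJ)/def2-SVP to B3LYP-D3(BJ)/def2-TZVP//B3LYP-D3(BJ)/def2-SVP, in electronic energy in the gas phase, raises the barrier, counted from the separated molecules, by 4.8 kcal/mol. Going from B3LYP-D3(BJ)/def2-SVP to M06-2X/def2-TZVP//B3LYP-D3(BJ)/def2-SVP, in electronic energy in the gas phase, raises the barrier, counted from the separated molecules, by 6.0 kcal/mol. Going from B3LYP-D3(BJ)/def2-SVP to ωB97X-D/def2-SVP//B3LYP-D3(BJ)/def2-SVP, in electronic energy in the gas phase, raises the barrier, counted from the separated molecules, by 3.2 kcal/mol. Going from B3LYP-D3(BJ)/def2-SVP to ωB97X-D/def2-TZVP//B3LYP-D3(BJ)/def2-SVP, in electronic energy in the gas phase, raises the barrier, counted from the separated molecules, by 7.6 kcal/mol.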